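How far did a forecast made from the structures alone land from the calculated barrier and transition state of this step?

The forecaster could see the structures, the bonds that change, the level and the medium, and it could see no number of the calculation. So let us begin where it began, with the reaction as drawn: `C[C:7](C)=[NH:4].CO[C:2](C)([NH2:3])[CH3:8]>>CO[C:2](C)=[CH2:8].C[C:7](C)([NH2:4])[NH2:3]`. Partner A is `C[C:7](C)=[NH:4]`, which bears N4 and C7, and partner B is `CO[C:2](C)([CH3:8])[NH2:3]`, which bears C2, N3, H8 and C8.

Read the drawing slowly. In partner A, C7 carries two methyl groups and a double bond to N4. In partner B, C2 carries the methoxy group, a methyl group, N3 and C8, and C8 is a methyl carbon that bears H8. Two bonds form, C7-N3 and N4-H8. Two bonds break, H8-C8 and N3-C2. C7-N4 drops to a single bond, and C2-C8 rises to a double bond. At the transition state the reacting atoms form a ring of six atoms: C7, N3, C2, C8, H8 and N4.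

Now the forecaster's reasoning. It reasoned that H8 would have to be pried from an unactivated carbon, with only the developing double bond at C2 to help. It expected N3-C2 to need stretching for the lone pair on N3 to find C7. The forecaster thought that the methoxy group on C2 would ease that departure only in part. The forecaster concluded that so many bonds changing in a single step would make the barrier costly. The forecaster reasoned that the transition state should be central because one carbon-nitrogen bond would be traded for another and one carbon-hydrogen bond for a nitrogen-hydrogen bond. It expected N3-C2 to be clearly stretched at the transition state and N4-H8 to be clearly longer than a normal bond of its kind.

Now we can turn to the energies. What follows is electronic energy at M06-2X/def2-TZVP on geometries from B3LYP-D3(BJ)/def2-SVP in the gas phase wherever nothing else is named, with each barrier counted from the complex of the two partners. Across the step the calculation has a reaction energy in electronic energy between the minima at the two ends of the path at M06-2X/def2-TZVP//B3LYP-D3(BJ)/def2-SVP in the gas phase that comes to 4.5 kcal/mol. The climb itself comes out as a barrier in electronic energy above the complex of the two partners at M06-2X/def2-TZVP//B3LYP-D3(BJ)/def2-SVP in the gas phase that comes to 60.6 kcal/mol. The blind forecast of 40.0 kcal/mol for the barrier in electronic energy above the complex of the two partners at M06-2X/def2-TZVP//B3LYP-D3(BJ)/def2-SVP in the gas phase was 20.6 kcal/mol too low.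

Next, the saddle point, which has a single imaginary frequency of 283i cm-1. Of the stretching of the four forming and breaking bonds in the imaginary mode, H8-C8 makes up 64%, and of the stretching of the four forming and breaking bonds in the imaginary mode, C7-N3 makes up 21%. For the hydrogen on its way across, the optimised structure shows H8-C8 measuring 1.10 Å at the reactant end of the path and then H8-C8 measuring 1.75 Å at the transition state. Between C7 and N3 the calculation has C7-N3 measuring 1.48 Å at the product end of the path and C7-N3 measuring 1.71 Å at the transition state. On the N4 side it has N4-H8 measuring 1.02 Å at the product end of the path and N4-H8 measuring 1.12 Å at the transition state. The forecast of 1.35 Å for N4-H8 was 0.23 Å too long. Over at C2 the structure holds N3-C2 measuring 1.45 Å at the reactant end of the path and N3-C2 measuring 1.55 Å at the transition state. The forecast of 2.05 Å for N3-C2 was 0.50 Å too long.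

Let us look at the electrons as well. By bond order is meant the Wiberg bond order in the IAO basis, by charge the IAO charge, at B3LYP-D3(BJ)/def2-SVP. The carbon giving up H8 carries a charge of -0.41 e on C8 at the reactant end of the path and a charge of -0.67 e on C8 at the transition state. The nitrogen moving between the carbons carries a charge of -0.56 e on N3 at the reactant end of the path and a charge of -0.28 e on N3 at the transition state. Between the two molecules, the gap from the HOMO of partner B to the LUMO of partner A at B3LYP-D3(BJ)/def2-SVP, 6.8 eV, is smaller than the gap from the HOMO of partner A to the LUMO of partner B at B3LYP-D3(BJ)/def2-SVP, 8.1 eV. Partner B has given up 0.06 e of charge at the transition state, and partner A has taken up 0.06 e of charge at the transition state.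

Last comes the question of how far each bond has come. The path runs in two stages through a single transition state, with no minimum between them. Along the path H8-C8 and N4-H8 change together, and along the path N3-C2 lags behind N4-H8. C7-N3 stands at 70% of its change in bond order at the transition state, and N4-H8 stands at 71% of its change in bond order. H8-C8 stands at 74% of its change in bond order, and N3-C2 stands at 17% of its change in bond order. The four forming and breaking bonds have made 58% of their change in bond order on average. The blind forecast that the transition state would be central holds: the transition state is central.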